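`O=[C:9]=[O:5].N#[C:1][CH:3]=O`

Which of the bonds C9-C1, C3-O5, C3-C1 and C9-O5 have to be made, and which broken, in `O=[C:9]=[O:5].N#[C:1][CH:3]=O>>N#[C:1][C:9](=O)[O:5][CH:3]=O`? A carbon-carbon bond forms, a carbon-oxygen bond forms, a carbon-carbon bond breaks and a carbon-oxygen double bond becomes a single bond: this step and the other members of its class, steps that start from two molecules, taken from a public data set and computed anew, share this pattern of bonds. Of a structure only the changing bonds, and which of them have an atom in common, decide on membership; 10 non-hydrogen atoms is the largest member's size.

What are the two molecules? One is carbon dioxide, whose central carbon C9 carries two double-bonded oxygens, O5 among them. The other is formyl cyanide: C3 is the formyl carbon, with one hydrogen and a double-bonded oxygen, and C1 is the carbon of the cyano group, joined to C3 by a single bond and to its nitrogen by a triple bond.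

Which atom finds which partner? C3-C1 breaks, and the formyl cyanide comes apart between its two carbons. C9-C1 forms, which hands the cyano group to the carbon of carbon dioxide. C3-O5 forms, which hands the formyl carbon to one oxygen of carbon dioxide. C9-O5 drops to a single bond.

What shape do the reacting atoms take at the saddle point? There C1, C3, O5 and C9 form a ring of four atoms.

What is new in the product? It is one open chain in which O5 links two carbonyl carbons: C9 now bears the cyano group, and C3 bears O5 beside its hydrogen.

Barriers from the separated molecules, in electronic energy, in the gas phase, on geometries optimised at B3LYP-D3(BJ)/def2-SVP.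

At B3LYP/def2-SVP this step's barrier is 60.3 kcal/mol, at B3LYP-D3(BJ)/def2-SVP 57.0 kcal/mol: a move by -3.3 kcal/mol. The 73 steps of its class computed alike show -5.4 kcal/mol in the median for that change, eight of ten between -7.3 kcal/mol and -4.3 kcal/mol: this step lies over the upper end of that span. With the median of the class added, the barrier at B3LYP/def2-SVP met the one at B3LYP-D3(BJ)/def2-SVP within 1.9 kcal/mol in eight of ten or more of the counted steps; the same sum and allowance serve for a next step computed alike. This step's own barriers, 60.3 kcal/mol at B3LYP/def2-SVP and 57.0 kcal/mol at B3LYP-D3(BJ)/def2-SVP, differ by 3.3 kcal/mol; once the median is added the distance is 2.1 kcal/mol (the sum: 54.9 kcal/mol): outside the allowance. This step is itself among the 73 steps counted.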